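Before any number is quoted, what do the structures say? In `CC(=O)[CH2:5][Br:7]` the carbon C5 is a methylene group that carries the bromine Br7 and sits next to a carbonyl group, which bears a methyl group on its other side. The partner `[SH-:1]` is an anion with the formal charge on sulfur S1. The products are `CC(=O)[CH2:5][SH:1]` and `[Br-:7]`. One bond, S1-C5, forms, and one bond, C5-Br7, breaks, and the negative charge ends on bromine.

How high is the saddle point between them? That question has no meaning until its terms are fixed. The convention is this: unless something else is named, an energy here is an electronic energy at ωB97M-V/def2-TZVP on geometries from B3LYP-D3(BJ)/ma-def2-SVP (with p functions on hydrogen) in a conductor-like polarizable continuum model of acetonitrile, and a barrier is counted from the separated molecules; the geometries were optimised in that medium too. On these terms the step has a 4.9 kcal/mol barrier in electronic energy above the separated molecules at ωB97M-V/def2-TZVP//B3LYP-D3(BJ)/ma-def2-SVP (with p functions on hydrogen) in a conductor-like polarizable continuum model of acetonitrile.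

From where else can the count begin? There are two partners here, and the place where they have already met is a second starting point. The same saddle point then stands as an 8.2 kcal/mol barrier in electronic energy above the complex of the two partners at ωB97M-V/def2-TZVP//B3LYP-D3(BJ)/ma-def2-SVP (with p functions on hydrogen) in a conductor-like polarizable continuum model of acetonitrile. How far apart do the two zeros lie at the level of the geometry itself? There, counted from the complex of the two partners the barrier in electronic energy at B3LYP-D3(BJ)/ma-def2-SVP (with p functions on hydrogen) in a conductor-like polarizable continuum model of acetonitrile is 2.1 kcal/mol higher than counted from the separated molecules. One caution: in a basis of this size each partner borrows the other's basis functions once the two are close, which lowers the complex and the transition state by a few kcal/mol against the separated molecules (basis-set superposition).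

What happens to the number when the geometries are kept and only the level is exchanged? Side by side, with the saddle point and the minima on both sides kept as optimised at B3LYP-D3(BJ)/ma-def2-SVP (with p functions on hydrogen), the barrier in electronic energy above the separated molecules in a conductor-like polarizable continuum model of acetonitrile comes to 0.8 kcal/mol at B3LYP-D3(BJ)/ma-def2-SVP (with p functions on hydrogen), -1.3 kcal/mol at B3LYP-D3(BJ)/def2-TZVP, 3.9 kcal/mol at M06-2X/def2-TZVP, 0.9 kcal/mol at PBE0-D3(BJ)/def2-TZVP and 4.9 kcal/mol at ωB97M-V/def2-TZVP.

What does the medium contribute, again on fixed geometries? The computed shifts come for three media. For the medium of the geometry, going from the gas phase to a conductor-like polarizable continuum model of acetonitrile at B3LYP-D3(BJ)/ma-def2-SVP (with p functions on hydrogen), both on the geometries optimised in a conductor-like polarizable continuum model of acetonitrile, in electronic energy, raises the barrier, counted from the separated molecules, by 23.4 kcal/mol. For the next one, going from the gas phase to a conductor-like polarizable continuum model of dichloromethane at B3LYP-D3(BJ)/ma-def2-SVP (with p functions on hydrogen), both on the geometries optimised in a conductor-like polarizable continuum model of acetonitrile, in electronic energy, raises the barrier, counted from the separated molecules, by 21.3 kcal/mol. For the third, going from the gas phase to a conductor-like polarizable continuum model of water at B3LYP-D3(BJ)/ma-def2-SVP (with p functions on hydrogen), both on the geometries optimised in a conductor-like polarizable continuum model of acetonitrile, in electronic energy, raises the barrier, counted from the separated molecules, by 23.8 kcal/mol.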